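Let us begin with what the board already tells us. In `C/[C:4](=[S+:6]\[O-:5])C(C)C` the central atom is S6, with a formal positive charge; it is double-bonded to C4 and single-bonded to O5, which carries a formal negative charge. C4 bears a methyl group and an isopropyl group, and it has no hydrogen on it. The partner is `C[C:1]#[C:2]Br`, a triple bond with two different ends: C1 bears a methyl group and C2 bears a bromine. Neither alkyne carbon has a hydrogen, and each keeps its group in the product. Those two different ends are what give us a fork.

Whichever way the partners meet, C4 and O5 each have to find one alkyne carbon, and the reacting atoms form a ring of five atoms: C4, S6, O5, C1 and C2. Two bonds form on each path. C4-S6 drops to a single bond, the triple bond between C1 and C2 ends up a double bond, and the formal charges are gone.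

So what are the two ways? On the bromo-bearing carbon at oxygen path, C4-C1 and O5-C2 form, and the bromine sits on the ring carbon next to O5: `CC(C)/[C:4](C)=[S+:6]/[O-:5].C[C:1]#[C:2]Br>>CC(C)[C@@:4]1(C)[S:6][O:5][C:2](Br)=[C:1]1C`, with the product `C[C:1]1=[C:2](Br)[O:5][S:6][C@:4]1(C)C(C)C`. On the bromo-bearing carbon at carbon path, C4-C2 and O5-C1 form, and the bromine sits on the ring carbon next to C4: `CC(C)/[C:4](C)=[S+:6]/[O-:5].C[C:1]#[C:2]Br>>CC(C)[C@:4]1(C)[S:6][O:5][C:1](C)=[C:2]1Br`, with the product `C[C:1]1=[C:2](Br)[C@:4](C)(C(C)C)[S:6][O:5]1`. Both products are five-membered rings, and in both C4 ends up with four different neighbours: its methyl group, its isopropyl group, S6 and an alkyne carbon. They differ in which alkyne carbon is joined to which end.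

Which alkyne carbon should C4 reach for? The forecaster reasoned that C4 would be the nucleophilic end of the dipole, probably mistakenly, as in a sulfine like this one that end is usually the oxygen. It reasoned that O5 would be the harder end and would seek the alkyne carbon most able to carry positive character. The forecaster judged that C2 would be that carbon, with help from its bromine, but was probably mistaken, as in such a bromoalkyne that role usually falls to the alkyl-bearing carbon. It thought that a nucleophile would add most readily at C1. From those premises, the forecaster reasoned that C4 with C1 and O5 with C2 would be the better electronic pairing. It argued that bonding C4 to C1 would keep the large bromine away from the methyl and isopropyl groups on C4. The forecaster expected that the bromo-bearing carbon at oxygen path would have the lower barrier, and that the margin would be moderate.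

The level is ωB97M-V/def2-TZVP//B3LYP-D3(BJ)/def2-SVP in the gas phase and the energies are given in electronic energy, unless something else is named; a barrier is counted from the separated molecules. On the barriers themselves, the blind forecast that the bromo-bearing carbon at oxygen path would have the lower barrier does not hold: the barrier in electronic energy above the separated molecules at ωB97M-V/def2-TZVP//B3LYP-D3(BJ)/def2-SVP in the gas phase on the bromo-bearing carbon at oxygen path, 27.3 kcal/mol, is higher than that on the bromo-bearing carbon at carbon path, 23.0 kcal/mol. The blind forecast of 2.5 kcal/mol for the gap by which the bromo-bearing carbon at oxygen path would lie below the other, both barriers taken in electronic energy above the separated molecules at ωB97M-V/def2-TZVP//B3LYP-D3(BJ)/def2-SVP in the gas phase, came out 6.8 kcal/mol too large.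

Now we go to the transition states themselves. Bond orders are Wiberg bond orders in the IAO basis, at B3LYP-D3(BJ)/def2-SVP. How far have the new bonds come on each path? Take the path whose new bonds are C4-C1 and O5-C2: C4-C1 has made 29% of its change in bond order at the transition state of the bromo-bearing carbon at oxygen path, and O5-C2 has made 28% of its change in bond order. Now the path whose new bonds are C4-C2 and O5-C1: C4-C2 has made 30% of its change in bond order at the transition state of the bromo-bearing carbon at carbon path, and O5-C1 has made 26% of its change in bond order. Let us set the two paths side by side. The transition state is early in both paths, and the two paths are about the same in the mean share of their change in bond order that the two forming bonds have made and the synchronicity, all at the transition state.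

With both transition states on the board, we can write down the outcome of the comparison. The bromo-bearing carbon at carbon path is favoured over the bromo-bearing carbon at oxygen path, of the paths computed: the barrier in electronic energy above the separated molecules at ωB97M-V/def2-TZVP//B3LYP-D3(BJ)/def2-SVP in the gas phase of the bromo-bearing carbon at oxygen path lies 4.3 kcal/mol above that of the bromo-bearing carbon at carbon path.

Now we turn to the two ring products, each with its bromine in its own place. The reaction energy in electronic energy between the separate, relaxed molecules of the two sides at ωB97M-V/def2-TZVP//B3LYP-D3(BJ)/def2-SVP in the gas phase on the bromo-bearing carbon at carbon path, -55.6 kcal/mol, is lower than that on the bromo-bearing carbon at oxygen path, -51.3 kcal/mol.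

We close the board with the same two saddle points: the barrier in electronic energy above the separated molecules at B3LYP-D3(BJ)/def2-SVP in the gas phase on the bromo-bearing carbon at oxygen path, 17.6 kcal/mol, is higher than that on the bromo-bearing carbon at carbon path, 12.9 kcal/mol.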